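Take nothing on trust; begin with what the drawing itself shows. The first molecule, `CC(C)C[c:8]1[n:2][n:1][cH:5][n:11][n:7]1`, is a ring of six atoms, four of them nitrogen and two of them carbon. Its atoms run C8, N2, N1, C5, N11, N7 and back to C8, so each ring carbon has two nitrogen neighbours: N2 and N7 on C8, N1 and N11 on C5. C8 bears the isobutyl group, joined through its methylene carbon. C5 bears a hydrogen and nothing else. The second molecule, `[CH:3]#[C:9]OC`, is built around a triple bond between C9 and C3. C9 bears the methoxy group, joined through oxygen, and C3 bears a hydrogen. The reaction as drawn is `CC(C)C[c:8]1[n:2][n:1][cH:5][n:11][n:7]1.CO[C:9]#[CH:3]>>CO[C:9]1=[CH:3][C@@:8]2(CC(C)C)[N:2]=[N:1][C@@H:5]1[N:11]=[N:7]2`.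

As drawn, from left to right, this step is a Diels-Alder reaction of an azine with an alkyne.

Now read the two sides against each other. Two bonds form. C8-C3 joins the carbon with the isobutyl group to the alkyne carbon with the hydrogen, and C5-C9 joins the ring carbon with the hydrogen to the alkyne carbon with the methoxy group. In the product as drawn, C8 and C5 each have four neighbours, all held by single bonds, and C3 and C9 link them across the ring. N2-N1 and N7-N11 are drawn as double bonds, and C3-C9 is drawn as a double bond too. No atom leaves in this step.

Height and place on the path have to come from the calculation. Unless something else is named, barriers are counted from the complex of the two partners and given in electronic energy, in the gas phase, at B3LYP-D3(BJ)/def2-SVP. The charges are IAO charges and the bond orders are of Wiberg's kind, in the IAO basis.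

Where does the transition state lie? The transition state comes at 42% of the stretch of the path in which the bonds change. How far apart are C8 and C3, and C5 and C9, at that place? The point at 42% of the stretch of the path in which the bonds change has an electronic energy at B3LYP-D3(BJ)/def2-SVP in the gas phase of 20.1 kcal/mol above the complex of the two partners, with 2.22 Å for C8-C3 (bond order 0.30), 2.17 Å for C5-C9 (0.29).

How high is that point, counted as a barrier? The climb comes out as a barrier of 20.1 kcal/mol at B3LYP-D3(BJ)/def2-SVP in the gas phase, in electronic energy, above the complex of the two partners. Beside it stands a barrier of 22.1 kcal/mol at ωB97M-V/def2-TZVP//B3LYP-D3(BJ)/def2-SVP in the gas phase, in electronic energy, above the complex of the two partners.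

How far have the two forming bonds come at that transition state? At the transition state the two forming bonds stand, on average, at 29% of their change in bond order; under 40% counts as early and over 60% as late, so it is early; the per cent of the stretch measures something else, the place on the way.

What do C8-C3 and C5-C9 look like near the close of the stretch? The point at 96% of the stretch of the path in which the bonds change has an electronic energy at B3LYP-D3(BJ)/def2-SVP in the gas phase of 25.2 kcal/mol below the complex of the two partners, with 1.66 Å for C8-C3 (bond order 0.93), 1.56 Å for C5-C9 (0.94).

The point at 96% of that stretch is not the path's end: its energy stands 14.4 kcal/mol above the minimum at the product end of the path. The calculation gives a -39.6 kcal/mol reaction energy at B3LYP-D3(BJ)/def2-SVP in the gas phase, in electronic energy, between the minima at the two ends of the path.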